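`CC(C)(C)/[CH:4]=[CH:2]/[CH2:1][B:9](Cl)Cl>>CC(C)(C)[C@@H:4]([CH:2]=[CH2:1])[B:9](Cl)Cl`

`N#CC/[CH:4]=[CH:2]/[CH2:1][B:9](Cl)Cl>>N#CC[C@H:4]([CH:2]=[CH2:1])[B:9](Cl)Cl`

One class holds both reactions shown: taken from left to right as drawn, either one is a 1,3-borotropic shift of an allylboron compound.

One group separates the two reactions: the tert-butyl member has a tert-butyl group on C4, and the cyanomethyl member has a cyanomethyl group there, a methylene carbon bearing a cyano group. On the left-hand side of each reaction stands an open-chain allylboron compound. Its boron atom B9, with two chlorine atoms on it, is bonded to the methylene carbon C1; C1 is joined to C2, and C2 is double-bonded to C4. On the right-hand side stands an isomer with B9 on C4 and a terminal vinyl group made up of C2 and C1. The changes are the same in both members. The right-hand side has a bond that the left-hand side lacks: B9-C4 forms. B9-C1 breaks and is gone. C1-C2 rises to a double bond, and C2-C4 drops to a single bond. The varied group stands directly on C4 on both sides, on an atom whose bonds change. On the left-hand side, that atom is the alkene carbon at the end of the chain away from boron. On the right-hand side, the group shares C4 with B9, the vinyl group and one hydrogen.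

Two reaction energies within 1.0 kcal/mol of each other are too close to call; otherwise the more negative one is named as the lower; the reaction energies compared are electronic ones, for the gas phase; the structures of reactants and products were optimised once, at B3LYP-D3(BJ)/def2-SVP, and both levels use them; one definition serves both members: right-hand side less left-hand side, taken between the reactant and the product, each at its lowest located minimum.

The tert-butyl member has a reaction energy of 3.8 kcal/mol at M06-2X/def2-TZVP, the cyanomethyl member one of 2.2 kcal/mol; the difference comes to 1.6 kcal/mol, and the lower value belongs to the cyanomethyl member.

The reaction energies at ωB97M-V/def2-TZVP are 3.4 kcal/mol (the tert-butyl member) and 2.2 kcal/mol (the cyanomethyl member); the difference comes to 1.2 kcal/mol, and the lower value belongs to the cyanomethyl member.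

The difference, the cyanomethyl member's reaction energy less the tert-butyl member's, is itself a reaction energy: that of a formal exchange, the cyanomethyl member's reaction run forwards and the tert-butyl member's run backwards.

From M06-2X/def2-TZVP to ωB97M-V/def2-TZVP, -0.4 kcal/mol is the shift of the tert-butyl member's reaction energy and 0.0 kcal/mol that of the cyanomethyl member's; that takes the difference from -1.6 kcal/mol to -1.2 kcal/mol: a change of 0.4 kcal/mol.

For 130 counted pairs from 95 reactions of the class, the median sizes are 0.4 kcal/mol for the shift of a reaction energy and 0.6 kcal/mol for the change of a difference; in eight pairs out of ten the change stays at 1.0 kcal/mol or less; of 99 pairs with a lower member at M06-2X/def2-TZVP, that member is still the lower at ωB97M-V/def2-TZVP in 95, the other one in none, and the call is too close in 4; the pairs counted for the class include this pair.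

On a further pair from this class, take the difference as it stands at M06-2X/def2-TZVP and use that value at ωB97M-V/def2-TZVP: eight pairs out of ten stay within 1.0 kcal/mol; in 95 of the 99 ranked pairs the lower member stays the same; single reaction energies are shifted no more than differences in this class: 0.4 kcal/mol against 0.6 kcal/mol in the median; the counts compare one setting with the other and give no verdict on either level.

This pair's own difference changes by 0.4 kcal/mol between the two settings, within the rule's 1.0 kcal/mol; the cyanomethyl member stays the lower member, at M06-2X/def2-TZVP and at ωB97M-V/def2-TZVP.

How often such an estimate holds was counted on some computed cases of the class; for further cases it may hold less often.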